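In the alcohol `[OH:7][CH2:4]C1CC1`, the reacting carbon C4 carries a cyclopropyl group, the hydroxyl oxygen O7 and two hydrogens, one of them H4; O7 carries H7. In the ketone `C[C:9](=[O:6])C(F)(F)F`, the carbonyl carbon C9 carries a methyl group and a trifluoromethyl group, and its double bond runs to O6. The reaction as drawn is `C1CC1[CH2:4][OH:7].C[C:9](C(F)(F)F)=[O:6]>>C1CC1[CH:4]=[O:7].C[C@H:9](C(F)(F)F)[OH:6]`. The step drawn here, read from left to right, is an uncatalysed transfer of two hydrogens from an alcohol to a carbonyl group. H4 passes from C4 to C9: H4-C4 breaks and H4-C9 forms. H7 passes from O7 to O6: O7-H7 breaks and H7-O6 forms. C4-O7 rises to a double bond, and C4 and O7 become the carbonyl group of the aldehyde `[O:7]=[CH:4]C1CC1`, where C4 holds one hydrogen. C9-O6 drops to a single bond, and O6 is the hydroxyl oxygen of the alcohol `C[C@@H:9]([OH:6])C(F)(F)F`, bearing the former H7. C9 there has four different substituents, the former H4, O6, the methyl group and the trifluoromethyl group, and the drawing gives it one configuration. Nothing was optimised in a solvent model: the gas-phase geometries are kept, and the energy in such a model is computed on them as they are; the barriers told here are electronic energies, all at B3LYP-D3(BJ)/def2-SVP; every barrier is taken from the separated molecules. In a conductor-like polarizable continuum model of acetonitrile this step's barrier is 17.4 kcal/mol; in the SMD (solvation model based on density) continuum model of acetonitrile it is 16.8 kcal/mol: a change of -0.6 kcal/mol. With 249 steps of this class counted, the same change of model shifts the barrier by -0.8 kcal/mol in the median, and by -1.0 kcal/mol to -0.5 kcal/mol in eight of ten; this step is one of the counted; it lies within that span. As for a further step of this class, take 0.8 kcal/mol off the value in the conductor-like model of acetonitrile, and the result estimates that step's barrier in the SMD model of acetonitrile; the margin on that is 0.3 kcal/mol, the farthest that the span runs from its median; the margin tells how well the one model's barrier can stand in for the other's, nothing on either model's accuracy. For the step at hand, 17.4 kcal/mol less 0.8 kcal/mol gives 16.6 kcal/mol, while the SMD model of acetonitrile gives 16.8 kcal/mol; the gap, 0.2 kcal/mol, lies inside the margin; the barrier in the conductor-like model of acetonitrile, left as it is, lies 0.6 kcal/mol from the value computed in the SMD model of acetonitrile. On the same geometries the more reliable ωB97M-V/def2-TZVP puts this step's gas-phase barrier 9.8 kcal/mol higher than B3LYP-D3(BJ)/def2-SVP does.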